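`CCOC(=O)[C:8]1=[C:9](C)[N:5](C)[C:2](=[O:7])[C:3]1=[O:1]>>CCOC(=O)[C:8](/[C:9](C)=[N:5]/C)=[C:3]=[O:1].[C-:2]#[O+:7]`

`CC(=O)[C:8]1=[C:9](C)[N:5](C)[C:2](=[O:7])[C:3]1=[O:1]>>CC(=O)[C:8](/[C:9](C)=[N:5]/C)=[C:3]=[O:1].[C-:2]#[O+:7]`

Read from left to right, both reactions drawn here are of one class: each is a loss of carbon monoxide from a pyrrole-2,3-dione to an imidoylketene.

The ethoxycarbonyl member and the acetyl member differ at one position: the group on C8 is an ethoxycarbonyl group in the ethoxycarbonyl member and an acetyl group in the acetyl member. All else in the two reactants is identical. Each reactant is a five-membered ring of one nitrogen and four carbons, with a methyl group on the nitrogen and another on the neighbouring carbon of the ring double bond. Read by label, the ring runs N5, C2, C3, C8, C9 and back to N5; C2 bears O7 and C3 bears O1 as carbonyl oxygens, and the ring double bond joins C8 and C9. In both reactions N5-C2 breaks and C2-C3 breaks, and the drawing shows no bond that forms. N5-C9 rises to a double bond, C3-C8 rises to a double bond, C2-O7 rises to a triple bond, and C8-C9 drops to a single bond. The group that varies sits on C8, an atom that keeps its bonds to C3 and C9; C8 is next to C3, one end of the broken C2-C3 bond. The products are carbon monoxide, made of C2 and O7, and an open-chain imidoylketene, with C3 and O1 as the ketene end on C8 and N5 as an imine nitrogen.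

The level B3LYP-D3(BJ)/def2-SVP and the gas phase hold for every barrier here; which barrier is the lower is said only for gaps over 1.0 kcal/mol; a barrier means, for both members, the height above the reactant at its lowest located minimum; each structure is optimised at B3LYP-D3(BJ)/def2-SVP, and the harmonic frequencies are computed on it at the same level; a zero-point-corrected energy holds the electronic energy and the zero-point energy of the harmonic vibrations. For the ethoxycarbonyl member the barrier in electronic energy is 48.1 kcal/mol, for the acetyl member it is 50.4 kcal/mol: the ethoxycarbonyl member has the lower one, by 2.3 kcal/mol. In the zero-point-corrected energy one finds a barrier of 44.8 kcal/mol for the ethoxycarbonyl member and of 47.0 kcal/mol for the acetyl member: the ethoxycarbonyl member has the lower one, by 2.2 kcal/mol. From electronic energy to the zero-point-corrected energy the ethoxycarbonyl member's barrier moves by -3.3 kcal/mol and the acetyl member's by -3.4 kcal/mol; the acetyl member's barrier less the ethoxycarbonyl member's makes a gap of +2.3 kcal/mol before the change and of +2.2 kcal/mol after, a move of 0.1 kcal/mol. With 202 pairs of 139 reactions of this class counted, barriers move by 3.4 kcal/mol in the median, gaps by 0.1 kcal/mol, each taken without its sign; in eight of ten pairs the gap moves by 0.2 kcal/mol at most; of the 139 pairs whose gap is called in electronic energy, the order is kept in the zero-point-corrected energy by 138, turned round by none and too close to call for 1; this pair is one of those counted. As for a further pair of this class, carry the gap over from electronic energy to the zero-point-corrected energy unchanged and allow 0.2 kcal/mol, which covers eight cases of ten; the barriers themselves move at least twice as far: 3.4 kcal/mol in the median against 0.1 kcal/mol; none of these numbers says how accurate the harmonic treatment is. With 0.1 kcal/mol, the move of this pair's gap lies within the 0.2 kcal/mol that eight of ten keep; the pair's order holds: the ethoxycarbonyl member has the lower barrier in electronic energy and in the zero-point-corrected energy.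

How often such an estimate holds was counted on some computed cases of the class; for further cases it may hold less often.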